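Before any energy is trusted, what does the drawing itself say? `O=C1CC[N+:3](=[CH2:8])[N-:5]1.Clc1ccc([C:7]#[CH:6])cc1>>O=C1CC[N:3]2[CH2:8][C:7](c3ccc(Cl)cc3)=[CH:6][N:5]12`

Start with the left molecule. Its five-membered ring holds N3 and N5 side by side, and N5 is bonded to the carbonyl carbon of that ring and carries the formal negative charge. N3 carries the formal positive charge and is doubly bonded to C8, a methylene end outside the ring. In the other molecule, C7 bears a para-chlorophenyl group and C6 bears a hydrogen. Two bonds must form, C8-C7 and N5-C6. C8-N3 drops to a single bond. C7-C6 is drawn triple on the left side and double on the right. In the product, a new five-membered ring contains N3, C8, C7, C6 and N5. The step drawn here, read from left to right, is a 1,3-dipolar cycloaddition of an azomethine imine to an alkyne.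

The drawing stops there, and two things remain open. How high is the saddle point between these two sides? And how much does that number depend on the level used to obtain it? The saddle point and the minima on both sides were optimised at B3LYP-D3(BJ)/def2-SVP, and every other level here is a single point on those geometries. The level is B3LYP-D3(BJ)/def2-SVP in the gas phase, the energies are given in electronic energy and a barrier is counted from the separated molecules, unless something else is named.

A careful reader asks for the differences before accepting any value. What happens if the basis set stays and the functional changes? Set against B3LYP-D3(BJ)/def2-SVP, PBE0-D3(BJ)/def2-SVP//B3LYP-D3(BJ)/def2-SVP lowers the barrier, counted from the separated molecules, by 2.0 kcal/mol; both barriers are in electronic energy in the gas phase. What happens if functional and basis set both change? Set against B3LYP-D3(BJ)/def2-SVP, ωB97M-V/def2-TZVP//B3LYP-D3(BJ)/def2-SVP raises the barrier, counted from the separated molecules, by 3.7 kcal/mol; both barriers are in electronic energy in the gas phase. And what of the remaining level, which has the same basis set as the one just named? Set against B3LYP-D3(BJ)/def2-SVP, ωB97X-D/def2-TZVP//B3LYP-D3(BJ)/def2-SVP raises the barrier, counted from the separated molecules, by 5.9 kcal/mol; both barriers are in electronic energy in the gas phase.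

Differences leave the values themselves still to be stated, so what are they, level by level? On the geometries optimised at B3LYP-D3(BJ)/def2-SVP, the saddle point's and those of the minima on both sides, the barrier in electronic energy above the separated molecules in the gas phase comes to 6.8 kcal/mol at B3LYP-D3(BJ)/def2-SVP, 4.8 kcal/mol at PBE0-D3(BJ)/def2-SVP, 10.5 kcal/mol at ωB97M-V/def2-TZVP and 12.7 kcal/mol at ωB97X-D/def2-TZVP.

The other end of the path needs the same scrutiny: what energy separates the two sides of the step at each level? The geometry's own level gives a -62.2 kcal/mol reaction energy at B3LYP-D3(BJ)/def2-SVP in the gas phase, in electronic energy, between the separate, relaxed molecules of the two sides. The next single point gives a -71.6 kcal/mol reaction energy at PBE0-D3(BJ)/def2-SVP//B3LYP-D3(BJ)/def2-SVP in the gas phase, in electronic energy, between the separate, relaxed molecules of the two sides. Then comes a -59.3 kcal/mol reaction energy at ωB97M-V/def2-TZVP//B3LYP-D3(BJ)/def2-SVP in the gas phase, in electronic energy, between the separate, relaxed molecules of the two sides. The list closes with a -59.4 kcal/mol reaction energy at ωB97X-D/def2-TZVP//B3LYP-D3(BJ)/def2-SVP in the gas phase, in electronic energy, between the separate, relaxed molecules of the two sides.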